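How do I set two computed reactions that share no molecule next to each other, and where do I begin?

Begin with the structures, and leave every number aside until the drawings have been read. The first reaction as drawn is `[H]/[N:5]=[N:8]/[CH2:6][C:12](C)(C)C.[OH2:2]>>C[C:12](C)(C)[N:8]([NH2:5])[CH2:6][OH:2]`, and the second reaction as drawn is `C/[N:14]=[CH:4]/C.[H]/N=[CH:11]/[NH2:10]>>[H]/N=[CH:11]/[CH:4](C)[N:14](C)[NH2:10]`. Read each drawing the same way: what stands on the left, what stands on the right, and which atoms have changed partners on the way across.

Take the first reaction now. On the left stands a short chain with a nitrogen-nitrogen double bond between N5 and N8. The terminal nitrogen, N5, carries a hydrogen. The inner nitrogen, N8, is bonded to the methylene carbon C6, and C6 is bonded to C12, the quaternary carbon of a tert-butyl group. Beside the chain stands water, with its oxygen marked O2; call one of its hydrogens H2. On the right, N8 carries three groups: the tert-butyl group through C12, the methylene carbon C6 with a hydroxyl group on it, and the amino group built on N5.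

Walk through the changes atom by atom. The O2-H2 bond breaks. The N5-H2 bond forms, and that hydrogen now sits on the terminal nitrogen. The C6-O2 bond forms, and the oxygen of water now sits on the methylene carbon. The C12-C6 bond breaks and the C12-N8 bond forms: the tert-butyl group has moved from carbon to nitrogen. The N8-N5 bond drops to a single bond. Count them: three bonds form, two break, and one double bond ends as a single bond. All of these belong to one step, and at the transition state the reacting atoms form a ring of six atoms: N5, H2, O2, C6, C12 and N8. What stands at the end that was absent at the start is a hydroxyl group, an amino group and a link from the tert-butyl group to nitrogen.

Each barrier is counted from the separated molecules; all stand at ωB97M-V/def2-TZVP on geometries from B3LYP-D3(BJ)/def2-SVP in the gas phase. Zero-point and thermal terms come from a frequency calculation at B3LYP-D3(BJ)/def2-SVP, at 298.15 K. The first reaction's barrier in kcal/mol: electronic energy 88.3; with zero-point energy 87.2; enthalpy 86.1; free energy (harmonic, 1 atm) 96.5; free energy (low modes after Grimme, 1 M) 94.9.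

The second reaction has other atoms and other groups altogether. On its left stands a carbon-nitrogen double bond between C4 and N14. C4 carries a methyl group and a hydrogen, and N14 carries a methyl group. Its partner is built on the carbon C11, which carries a hydrogen, a double bond to a nitrogen with a hydrogen of its own, and a single bond to the amino nitrogen N10. On the right, C4 has kept its methyl group and its hydrogen and has C11 as a new neighbour, and N14 has kept its methyl group and carries N10 as an amino group.

Go through the changes the same way. The C4-C11 bond forms. The N14-N10 bond forms. The N10-C11 bond breaks, and the amino group has moved from carbon to nitrogen. The C4-N14 bond drops to a single bond. Here two bonds form, one breaks, and one double bond ends as a single bond. At the transition state the reacting atoms form a ring of four atoms: C4, C11, N10 and N14. The double bond between C11 and its unlabelled nitrogen stands on both sides of the drawing, and every hydrogen stays on the atom that carried it.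

For the second reaction, in kcal/mol: 83.8 in electronic energy, 85.1 with zero-point energy, 83.8 as an enthalpy, 97.6 as a free energy (harmonic, 1 atm), 95.8 as a free energy (low modes after Grimme, 1 M).

From 1 atm to 1 M both free-energy barriers fall by 1.9 kcal/mol at 298.15 K (RT ln 24.46): in each reaction two molecules become one saddle point. The low modes' treatment after Grimme moves the first reaction's barrier by +0.3 and the second's by +0.1 kcal/mol in the last step, apart from the standard state.

Lay the two drawings next to each other. Each left side holds a double bond that ends as a single bond, in one drawing between two nitrogens and in the other between carbon and nitrogen. Each right side holds a nitrogen-nitrogen single bond: in the first reaction that link was there from the start as a double bond, and in the second reaction it is new. In each drawing a group leaves a carbon and ends on a nitrogen: the tert-butyl group in the first reaction, the amino group in the second. The drawings part elsewhere. The first reaction takes up water and ends with a hydroxyl group on carbon, while the second reaction holds no oxygen at all. Three bonds form in the first reaction and two in the second, and the rings of reacting atoms hold six and four atoms. Look once more at the bonds that change and find the ones to hydrogen: in the first reaction a hydrogen is among the atoms whose bonds form or break, in the second reaction none is; both start from two molecules and end as one; the two are paired because their electronic barriers lie within 5.0 kcal/mol, their heavy atoms within three, they share no molecule and are not of one class.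

In electronic energy the first reaction's barrier is the higher by 4.5 kcal/mol; in free energy (low modes after Grimme, 1 M) the two lie within 1.0 kcal/mol of each other: the gap has closed to within that mark. Zero-point energy changes the first reaction's barrier less the second's by -2.4, the step to enthalpy by +0.2, the step to free energy by -3.4 and the last step by +0.2 kcal/mol: -5.4 kcal/mol in all, from +4.5 kcal/mol in electronic energy to -0.9 kcal/mol in free energy (low modes after Grimme, 1 M); a plus raises the first reaction's barrier against the second's. The largest of the four parts is that of the step to free energy; that step leads in 42 of every 100 pairs of this kind (a hydrogen at the changing bonds in one reaction alone; both from two molecules to one) chosen as this one is, computed alike, in which one step leads at all. From enthalpy to free energy (harmonic, 1 atm) the second reaction's barrier shifts by +13.8 and the first reaction's by +10.4 kcal/mol; 3.4 kcal/mol lies between the two steps, and the higher one is the second reaction's. Of the first reaction's step of +10.4 kcal/mol from enthalpy to free energy (harmonic, 1 atm), translation gives +10.2, rotation +2.8, the vibrations -2.6 kcal/mol. Of the second reaction's step of +13.8 kcal/mol from enthalpy to free energy (harmonic, 1 atm), translation gives +10.6, rotation +5.3, the vibrations -2.1 kcal/mol. The gap between the two steps comes from the motion of whole molecules (translation and rotation): 2.9 kcal/mol; in the vibrations the two steps differ by no more than 0.5 kcal/mol; the larger of the two differences comes from the motion of whole molecules in 82 of 100 pairs of this kind in which this step leads. As in 67 of 100 pairs of this kind, the reaction with a hydrogen among the atoms whose bonds form or break has the lower zero-point step; this share is counted over all pairs of the kind, and asks only which zero-point step is the lower.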